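`N#C[c:3]1[cH:9][cH:5]o[cH:4]1.O=C[CH:6]=[CH2:8]`

I start with the bonds. C5-C6 forms. C4-C8 forms. That joins the furan `N#Cc1ccoc1` to the alkene end of `C=CC=O`, and the product is `N#CC1=C[C@H]2O[C@@H]1C[C@@H]2C=O`. With labels the whole thing is `N#C[c:3]1[cH:9][cH:5]o[cH:4]1.O=C[CH:6]=[CH2:8]>>N#C[C:3]1=[CH:9][C@H:5]2O[C@@H:4]1[CH2:8][C@@H:6]2C=O`.

I check the rest against the drawing. C5-C9 drops to a single bond. C3-C4 drops to a single bond. C6-C8 drops to a single bond. C9-C3 rises to a double bond. The cyano group stays on C3. The aldehyde group stays on C6. The oxygen of the furan still links C4 and C5, so it becomes a bridge in the product.

At the saddle point the reacting atoms C3, C4, C8, C6, C5 and C9 form a ring of six atoms. Its shape is exo, and the enal is s-cis.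

Now the questions. How high is the barrier? From which starting point do I count it? What does each level give for the same geometries? What do the solvent models do to it?

I need a convention before any number. Here, energies are given in electronic energy at ωB97M-V/def2-TZVP//B3LYP-D3(BJ)/def2-SVP in the gas phase, unless something else is named, and a barrier is counted from the separated molecules.

On that convention the calculation finds a barrier of 19.9 kcal/mol in electronic energy above the separated molecules at ωB97M-V/def2-TZVP//B3LYP-D3(BJ)/def2-SVP in the gas phase.

That is one starting point. There is a second one to look at. The same saddle point then shows a barrier of 22.0 kcal/mol in electronic energy above the complex of the two partners at ωB97M-V/def2-TZVP//B3LYP-D3(BJ)/def2-SVP in the gas phase.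

How far apart do the two starting points lie on the geometry's own footing? There, counted from the complex of the two partners the barrier in electronic energy at B3LYP-D3(BJ)/def2-SVP in the gas phase is 3.7 kcal/mol higher than counted from the separated molecules. Keep basis-set superposition in mind: with a double-zeta basis, partners that sit close use each other's basis functions, so the complex and the saddle point both come out a few kcal/mol too low relative to the separated molecules.

Next I keep the geometries and go through the methods. Keeping the structures of the saddle point and of the minima on both sides as B3LYP-D3(BJ)/def2-SVP gave them, the barrier in electronic energy above the separated molecules in the gas phase is 14.4 kcal/mol at B3LYP-D3(BJ)/def2-SVP, 21.3 kcal/mol at B3LYP/6-31G(d), 16.1 kcal/mol at M06-2X/6-31G(d) and 19.9 kcal/mol at ωB97M-V/def2-TZVP.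

I take the shifts one at a time. For the one functional, in electronic energy in the gas phase, the change from B3LYP-D3(BJ)/def2-SVP to B3LYP/6-31G(d)//B3LYP-D3(BJ)/def2-SVP raises the barrier, counted from the separated molecules, by 6.9 kcal/mol. For the other, in electronic energy in the gas phase, the change from B3LYP-D3(BJ)/def2-SVP to M06-2X/6-31G(d)//B3LYP-D3(BJ)/def2-SVP raises the barrier, counted from the separated molecules, by 1.7 kcal/mol.

The surroundings come at the end. I take them one by one as well. To begin, going from the gas phase to a conductor-like polarizable continuum model of toluene at B3LYP-D3(BJ)/def2-SVP, in electronic energy, moves the barrier, counted from the separated molecules, by 0.4 kcal/mol, which counts as about the same. Next, going from the gas phase to the SMD (solvation model based on density) continuum model of toluene at B3LYP-D3(BJ)/def2-SVP, in electronic energy, moves the barrier, counted from the separated molecules, by 0.7 kcal/mol, which counts as about the same.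

Two remain. As the calculation has it, going from the gas phase to a conductor-like polarizable continuum model of acetonitrile at B3LYP-D3(BJ)/def2-SVP, in electronic energy, moves the barrier, counted from the separated molecules, by 0.8 kcal/mol, which counts as about the same. And finally, going from the gas phase to the SMD (solvation model based on density) continuum model of acetonitrile at B3LYP-D3(BJ)/def2-SVP, in electronic energy, lowers the barrier, counted from the separated molecules, by 1.7 kcal/mol.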